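`CO[C@@H:4]1[C:6](=O)[CH:9]=[C:8]1O[Si](C)(C)C>>CO/[CH:4]=[C:8](/O[Si](C)(C)C)[CH:9]=[C:6]=O`

`CO[C@H:4]1[C:6](=O)[CH:9]=[C:8]1C1CCCC1>>CO/[CH:4]=[C:8](/C1CCCC1)[CH:9]=[C:6]=O`

The pair shown is made of two reactions of a single class: from left to right as drawn, an electrocyclic ring opening of a cyclobutenone to a vinylketene each time.

Both the trimethylsiloxy member and the cyclopentyl member start from a cyclobutenone with a methoxy group on its four-membered ring. On the left-hand side of each reaction, that ring runs through C4, C6, C9 and C8. C4 carries the methoxy group and a hydrogen, C6 is the carbonyl carbon, C9 carries a hydrogen, and C8 is joined to C9 by the ring's double bond. On the right-hand side of each reaction stands an open-chain vinylketene. In both reactions, C6-C4 breaks and the ring is gone. C6-C9 rises to a double bond, and C6 now has two double bonds, one to C9 and one to its oxygen. C8-C4 rises to a double bond, and C9-C8 drops to a single bond. One group is changed from one member to the other. The trimethylsiloxy member has a trimethylsiloxy group bonded to C8 through its oxygen, and the cyclopentyl member has a cyclopentyl group bonded to C8 through a ring carbon. On both sides of each reaction, this group sits directly on C8, an atom whose bonds change.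

For both members the reaction energy is taken between the reactant and the product, each at its lowest located minimum, right-hand side less left-hand side; the four numbers rest on the structures optimised at B3LYP-D3(BJ)/def2-SVP, on which the harmonic frequencies are computed at the same level; reaction energies are ranked with their signs, the more negative being the lower, and not ranked at 1.0 kcal/mol or less apart; the four reaction energies are computed at B3LYP-D3(BJ)/def2-SVP for the gas phase; in the free energies the temperature is 298.15 K and each molecule is an ideal gas at 1 atm.

In electronic energy the trimethylsiloxy member shows a reaction energy of 3.7 kcal/mol, the cyclopentyl member one of -4.0 kcal/mol: the cyclopentyl member is lower in reaction energy by 7.7 kcal/mol.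

The reaction energies in free energy are 0.6 kcal/mol (the trimethylsiloxy member) and -7.0 kcal/mol (the cyclopentyl member); the difference comes to 7.6 kcal/mol, and the lower value belongs to the cyclopentyl member.

On paper, the cyclopentyl member's reaction forwards and the trimethylsiloxy member's backwards add up to an exchange, whose energy is the cyclopentyl member's reaction energy less the trimethylsiloxy member's.

As the kind of energy changes, the trimethylsiloxy member's reaction energy shifts by -3.1 kcal/mol, the cyclopentyl member's by -3.0 kcal/mol; the difference between the two changes by 0.1 kcal/mol, from -7.7 kcal/mol to -7.6 kcal/mol.

In this class, where 275 pairs of 256 reactions are counted, a reaction energy shifts by 2.0 kcal/mol in the median, a difference by 0.5 kcal/mol (sizes only); eight in ten differences change by 1.0 kcal/mol at most; of 198 pairs with a lower member in electronic energy, that member is still the lower in free energy in 188, the other one in none, and the call is too close in 10; this pair is part of that count.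

If the pair is a new one of this class, the difference in electronic energy is kept as the estimate in free energy, with 1.0 kcal/mol either way covering eight cases out of ten; the ranking is kept in 188 of 198 ranked pairs; single reaction energies are shifted at least twice as much, 2.0 kcal/mol against 0.5 kcal/mol in the median; the accuracy of the harmonic treatment is not what these counts test.

This pair: a change of 0.1 kcal/mol in the difference, within the 1.0 kcal/mol that covers eight pairs in ten; in electronic energy as in free energy, the lower reaction energy belongs to the cyclopentyl member.

How often such an estimate holds was counted on some computed cases of the class; for further cases it may hold less often.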